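`C[C:3](O[C:9](C)(C)[CH:8]=O)=[O:2]`

The ester oxygen links the acetyl carbon C3 to C9, and C9 bears the aldehyde carbon C8: `C[C:3](O[C:9](C)(C)[CH:8]=O)=[O:2]>>C[C@@:3]1([O:2][CH:8]=O)O[C:9]1(C)C`. Sorted by what happens to the bonds, this step stands with steps that start from one molecule, from two public data sets, recomputed alike, in which likewise a carbon-carbon bond forms, a carbon-oxygen bond forms, a carbon-carbon bond breaks and a carbon-oxygen double bond becomes a single bond. The sorting looks at the changing bonds and at which of them share an atom, at nothing beyond in the molecule; the members hold up to 10 non-hydrogen atoms. C9 also carries two methyl groups and no hydrogen, and C3 carries a methyl group and the carbonyl oxygen O2. C8 carries a hydrogen and the aldehyde oxygen. In this step C9-C8 breaks and C8-O2 forms, so the formyl unit passes from carbon to oxygen. C9-C3 forms, and the ester oxygen, already joined to both carbons, becomes a ring atom. C3-O2 drops to a single bond. At the saddle point the reacting atoms C3, O2, C8 and C9 form a ring of four atoms. The product is an epoxide carrying a formate ester: its new three-membered ring holds two carbons and one oxygen. C3 now bears a methyl group, the ring oxygen, C9 and O2, and it is the one stereocentre drawn; O2 carries the formyl group. Geometries from B3LYP-D3(BJ)/def2-SVP; on them electronic energies in the gas phase, barriers from the minimum at the reactant end of the path. The barrier of this step: 79.4 kcal/mol at M06-2X/def2-TZVP; 81.1 kcal/mol at ωB97M-V/def2-TZVP; the move, +1.7 kcal/mol. Among the 119 steps of its class computed alike the median move is +0.6 kcal/mol; between -1.3 kcal/mol and +2.0 kcal/mol lie eight of ten: this step lies inside that span. A median move of +0.6 kcal/mol is less than the scatter around it: the allowance counts for more than the median; for a next step computed alike expect the barrier at ωB97M-V/def2-TZVP within 1.9 kcal/mol of its barrier at M06-2X/def2-TZVP plus the class's median: it held in eight of ten or more of these steps. Two distances for this step: 1.7 kcal/mol between its barriers at M06-2X/def2-TZVP and at ωB97M-V/def2-TZVP as they stand, 1.1 kcal/mol once the median is added (80.0 kcal/mol): the latter is within the allowance. This step belongs to the 119 steps counted.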